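Which bonds have to be made and broken in `CN(C)C(=O)C(C)(C)[C:9]#[CH:5].C[S:8][OH:7]>>CN(C)C(=O)C(C)(C)[C:9](=[CH2:5])[S@@:8](C)=[O:7]`? C5-H7 and C9-S8 have to form, and O7-H7 has to break.

As drawn, from left to right, this step is a syn addition of a sulfenic acid to an alkyne over five centres, giving the vinyl sulfoxide.

What sits at the reacting atoms of the alkyne `[CH:5]#[C:9]C(C)(C)C(=O)N(C)C`? C5 is the terminal carbon and carries one hydrogen of its own. C9 carries a quaternary carbon, which holds two methyl groups and the carbonyl carbon of the dimethylamide group.

What sits at the reacting atoms of the sulfenic acid `C[S:8][OH:7]`? S8 carries a methyl group and O7, and O7 carries H7.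

What is new in the vinyl sulfoxide `[CH2:5]=[C:9]([S@@:8](C)=[O:7])C(C)(C)C(=O)N(C)C`? C5-C9, a triple bond in the alkyne, is drawn as a double bond here. C5 is a methylene end, bearing the former H7 beside its own hydrogen. C9 bears S8 and the quaternary carbon. S8 is drawn as a stereocentre, bearing the methyl group, C9 and O7, with a double bond to O7.

In this class two molecules meet at the saddle point; level, geometries and harmonic frequencies: B3LYP-D3(BJ)/def2-SVP, gas phase; both barriers count from the separated molecules. Zero-point energy is what a molecule's vibrations keep at absolute zero; a barrier takes in its change from starting point to saddle point.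

This step's barrier is 3.9 kcal/mol in electronic energy and 2.8 kcal/mol with zero-point energy: a correction of -1.1 kcal/mol. The class is counted over 338 steps: their median correction is -1.3 kcal/mol, and four in five of them fall between -1.6 kcal/mol and -0.7 kcal/mol; the step told here lies inside that range.

A margin of 0.6 kcal/mol around the electronic barrier less 1.3 kcal/mol took in at least four in five of these steps: keep it for a further step. Here: 3.9 kcal/mol less 1.3 kcal/mol leaves 2.6 kcal/mol, against 2.8 kcal/mol computed: 0.2 kcal/mol apart, inside the margin.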